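Every bond stays in place on both sides of the step, and the drawing of the finish is the drawing of the start; only the arrangement about a single bond alters. The two cases here are `O[C@@H]1[C@@H](CO)O[C@@H](n2cnc3[c:5](ncnc32)[NH:7][C:2](=[O:1])/[CH:3]=[C:6](/C=C/C=C(/C=C/C2C(CCCC=2C)(C)C)C)C)[C@H]1O`, molecule A, and `c1ccc2c([c:13]([cH:8]cc2)[C:14]([NH:10][c:12]2c(ccnc2)C(NCC2CCCCC2)=O)=[O:9])c1`, molecule B. Behind geometries and energies stands a neural network potential, OrbMol v2. In both drawings the moving bond joins a carbonyl carbon to a nitrogen that carries a hydrogen and an aromatic ring carbon. The step, each time, is a turn around the carbon-nitrogen bond of an N-aryl amide. The neighbours of that bond differ: in molecule A the carbonyl carbon C2 is bonded to the alkene carbon C3 of a polyene chain and the ring carbon C5 belongs to a purine, while in molecule B the carbonyl carbon C14 is bonded to C13 of a naphthalene and the ring carbon C12 belongs to a pyridine, where the adjacent ring carbon bears another amide group. Energies are gas-phase electronic energy, measured from the starting minimum. The rotation crosses a 10.6 kcal/mol barrier for molecule A. A single starting conformer stands behind each barrier. The step of molecule A ends 2.9 kcal/mol above its start, leaving 7.7 kcal/mol for the reverse step of molecule A. At the outset H7 of molecule A stands on the side of O1, and at the finish C5 does. At the top H7 and C5 of molecule A straddle the carbonyl plane and lean toward O1. The dihedral angle O1-C2-N7-H7 of molecule A reads 82° at the top, against about 0° at the outset and about 175° at the finish, and the torsion O1-C2-N7-C5 of molecule A reads -66° at the top, against about -170° at the outset and about 0° at the finish. C2-N7 of molecule A is 1.40 Å at the outset, 1.46 Å at the top and 1.40 Å at the finish, and the sum of the three bond angles at N7 of molecule A is 360° at the outset, about 350° at the top and 360° at the finish. C2-O1 of molecule A goes from 1.22 Å at the outset to 1.20 Å at the top and to 1.21 Å at the finish, and the twist about C3-C2 (zero when flat) of molecule A goes from about 15° at the outset to about 0° at the top and to about 10° at the finish. OrbMol v2 approximates ωB97M-V/def2-TZVPD. The second case runs over the same sequence of atoms, from carbonyl oxygen through carbonyl carbon and nitrogen to ring carbon, under its own labels. The path crosses a saddle point 17.7 kcal/mol above the start for molecule B, and the profile also holds a barrier of 12.3 kcal/mol for the way back of molecule B. The second minimum of molecule B sits 5.4 kcal/mol above the first. At the outset C12 of molecule B stands on the side of O9, and at the finish H10 does. At the top C12 and H10 of molecule B straddle the carbonyl plane and lean away from O9. At the outset the dihedral angle O9-C14-N10-H10 of molecule B is about 175°, at the top 111°, at the finish about 20°, and at the outset the torsion O9-C14-N10-C12 of molecule B is about 10°, at the top -95°, at the finish about 180°. At the top C14-N10 of molecule B comes to 1.43 Å; it is 1.37 Å at the outset and 1.38 Å at the finish, and at the outset the total of the bond angles around N10 of molecule B is 359°, at the top about 355°, at the finish 357°. A turn about C12-N10 of molecule B comes with the motion, and a turn about C14-C13 of molecule B comes with the motion. At the top C14-O9 of molecule B comes to 1.20 Å; it is 1.21 Å at the outset and 1.21 Å at the finish, and the tilt about C14-C13, counted from flat, of molecule B reads about 10° at the top, against about 40° at the outset and about 60° at the finish. Each molecule has one computed saddle point here, and others may exist. Set side by side, the two profiles share the same kind of motion and carry different groups at each end of the axis. The barrier of molecule B is 7.1 kcal/mol higher than that of molecule A. Beyond those neighbours, molecule A carries a methyl-bearing cyclohexene ring at the end of its chain and a sugar ring with hydroxyl groups on the purine, whereas molecule B carries a cyclohexane ring on a methylene group of its other amide. The molecules differ in more than the groups next to the axis.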